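As drawn, the reactant is an open chain: a methylene group doubly bonded to a positively charged nitrogen, which is doubly bonded in turn to a methine carbon; that carbon carries an amine nitrogen bearing a methyl group and a negatively charged methylene group.

`[N+:1](=[CH2:2])=[CH:7][N:8]([CH2-:9])[CH3:6]>>[N:1](/[CH2:2][CH3:6])=[CH:7]/[N:8]=[CH2:9]`

The methyl group changes its place along the chain: C2-C6 forms and C6-N8 breaks.

Reactant end of the path, transition state, product end: in that order, the labelled atoms' IAO charges, at B3LYP-D3(BJ)/def2-SVP, in e: C9 -0.31, -0.19, -0.08; N8 0.04, -0.08, -0.26; C6 -0.27, -0.41, -0.38; C2 -0.22, -0.15, -0.13; N1 -0.23, -0.27, -0.26; C7 -0.08, 0.02, 0.11.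

C6 is the carbon of the migrating methyl group and N8 is the amine nitrogen to which it is attached in the reactant. In the calculation, the two largest shifts toward negative charge among the labelled atoms on the way to the transition state are C6's and N8's: 0.14 e and 0.12 e.

C9 is the methylene carbon drawn with the negative formal charge, a neighbour of N8. For this side of the chain, the largest shift toward positive charge among the labelled atoms on the way to the transition state is C9's: 0.12 e.

Again reactant end, transition state, product end of the path: the Wiberg orders (IAO basis, at B3LYP-D3(BJ)/def2-SVP) of the bonds that change: C2-C6 0.00, 0.33, 1.01; C6-N8 0.98, 0.41, 0.00; C9-N8 1.44, 1.71, 1.91; C2-N1 1.72, 1.52, 1.01; C7-N1 1.34, 1.41, 1.88.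

The methyl carbon C6 is the atom common to the two bonds that form or break. At the saddle point, of the bonds that form or break, C6-N8, which breaks, has come furthest at the transition state, 58% of its change in bond order, and C2-C6, which forms, least, 33%.

The synchronicity at the transition state is 0.72: it is counted only over the bonds that form or break (C2-C6 and C6-N8), not over those that only change their order, and 1 would mean that all of them have gone through the same share of their change in bond order.

The Wiberg orders of an atom's own changing bonds, summed at the reactant end of the path, then at the transition state, then at the product end: C6 (C2-C6 and C6-N8): 0.98, 0.74, 1.01, with its lowest value at the transition state; N8 (C6-N8 and C9-N8): 2.42, 2.12, 1.91, with a value at the transition state that is neither its lowest nor its highest by as much as 0.10.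

For the passage of the methyl group from N8 to the terminal methylene carbon C2, the calculation finds a barrier of 40.0 kcal/mol in electronic energy above the minimum at the reactant end of the path at ωB97M-V/def2-TZVP//B3LYP-D3(BJ)/def2-SVP in the gas phase.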